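The reactant `Clc1ccccc1/[CH:3]=[CH:8]\[CH2:9][O:4][CH:6]=[CH2:7]` is an allyl vinyl ether. O4 links the methylene carbon C9 to the vinyl carbon C6, and C6 is doubly bonded to the terminal methylene C7. On the allyl side, C9 is bonded to C8, and C8 is doubly bonded to C3, which carries the ortho-chlorophenyl ring. The chlorine stands on the ring carbon next to the point of attachment. In the product `Clc1ccccc1[C@H:3]([CH2:7][CH:6]=[O:4])[CH:8]=[CH2:9]` the aryl-bearing C3 has become a stereocentre bonded to C7, O4 belongs to an aldehyde group, and a terminal vinyl group is made up of C8 and C9.

Comparison of the two drawings shows the bookkeeping. C7-C3 forms and O4-C9 breaks. C6-O4 rises to a double bond, as does C9-C8. C7-C6 drops to a single bond, and so does C8-C3. The six reacting atoms close a ring of six atoms at the transition state, and on the path treated here that ring has the boat shape.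

From the structures alone, a forecaster expected a pericyclic step through one transition state, with no intermediate on the way. The forecaster reasoned that the aryl group is conjugated with the allyl double bond in the reactant and that making C3 a stereocentre would give this conjugation up, which should raise the barrier above that of an unsubstituted allyl vinyl ether. The forecaster expected the boat shape to add a further cost relative to the chair. The forecaster argued that the aryl group could stabilise radical-like or cationic character at C3 once the carbon-oxygen bond has loosened, so that the old bond should be further broken than the new one is made. The forecaster judged that the transition state would sit roughly midway between the two ends.

Following the path requires two conventions: the level is B3LYP-D3(BJ)/def2-SVP in the gas phase and the energies are given in electronic energy, unless something else is named; a barrier is counted from the minimum at the reactant end of the path, and by bond order is meant the Wiberg bond order in the IAO basis. The two distances to watch are those across the ring, the one between C7 and C3 and the one between O4 and C9. On the reactant side of the summit, 26% into the stretch of the path in which the bonds change, the electronic energy at B3LYP-D3(BJ)/def2-SVP in the gas phase stands at 30.4 kcal/mol above the minimum at the reactant end of the path; C7-C3 is 2.63 Å long (bond order 0.14), O4-C9 is 1.86 Å long (0.54). Where is the summit itself? The transition state lies at 40% of the stretch of the path in which the bonds change. Its height on the path comes out as a 32.6 kcal/mol barrier in electronic energy above the minimum at the reactant end of the path at B3LYP-D3(BJ)/def2-SVP in the gas phase. A single-point energy on the same geometries yields a 40.7 kcal/mol barrier in electronic energy above the minimum at the reactant end of the path at ωB97M-V/def2-TZVP//B3LYP-D3(BJ)/def2-SVP in the gas phase. On the height of the climb, the blind forecast of 32.0 kcal/mol for the barrier in electronic energy above the minimum at the reactant end of the path at B3LYP-D3(BJ)/def2-SVP in the gas phase lies 0.6 kcal/mol under the calculated value and counts as a hit. As to the place of the saddle point, the blind forecast that the transition state would be central holds: judged by how far the bond changes have come, the transition state is central.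

Which of the two bonds across the ring is further changed at that point? At the transition state, O4-C9 is further along than C7-C3. Over the whole stretch, O4-C9 is half changed at 31% of the stretch of the path in which the bonds change, while C7-C3 is half changed at 59% of that stretch. The sequence: the blind forecast that O4-C9 would change before C7-C3 along the path holds: along the path C7-C3 lags behind O4-C9. The forecast that the path would run in one stage holds: along the path the bonds change in one stage.

What remains is the product end, where the same two distances are read once more: 96% into the stretch of the path in which the bonds change, the electronic energy at B3LYP-D3(BJ)/def2-SVP in the gas phase stands at 6.1 kcal/mol above the minimum at the reactant end of the path; C7-C3 is 1.73 Å long (bond order 0.87), O4-C9 is 2.50 Å long (0.02).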